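Which bonds change when this nitrile imine meets ethyne, and how high is the barrier on the way to the pyrazole?

Start with the groups on the reacting atoms in `CC(C)(C)[C:9]#[N+:4][N-:6]C.[CH:1]#[CH:8]>>CC(C)(C)[c:9]1[n:4][n:6](C)[cH:8][cH:1]1`: C9 carries a tert-butyl group, N6 carries a methyl group, and C1 and C8 carry one hydrogen each.

As drawn, from left to right, this step is a 1,3-dipolar cycloaddition of a nitrile imine to an alkyne.

Take the nitrile imine `C[N-:6][N+:4]#[C:9]C(C)(C)C` atom by atom. It has a chain of three atoms, C9, N4 and N6, with N4 in the middle. C9 is joined to N4 by a triple bond, and the tert-butyl group stands on C9 through its central carbon, which holds three methyl groups. N4 carries the formal plus charge and N6 the formal minus charge, and N6 holds the methyl group. N4 has just its two neighbours in the chain.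

The partner, ethyne `[CH:1]#[CH:8]`, consists of C1 and C8, joined by a triple bond, with one hydrogen on each carbon. C9 and N6 are the two ends of the chain, and C1 and C8 are the two ends of the triple bond, so the ends of one molecule meet the ends of the other.

Two bonds form between the molecules: C9-C1 forms at the carbon end of the chain, and N6-C8 forms at the nitrogen end. Each of the two triple bonds, C9-N4 and C1-C8, becomes a bond of the new ring. Every atom of both reactants stays in the product.

The product `C[n:6]1[cH:8][cH:1][c:9](C(C)(C)C)[n:4]1` is a pyrazole, whose five-membered ring holds C9, N4, N6, C8 and C1; the tert-butyl group stays on C9 and the methyl group on N6.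

In this class two molecules meet at the saddle point; level, geometries and harmonic frequencies: B3LYP-D3(BJ)/def2-SVP, gas phase; both barriers count from the separated molecules. Vibrations keep half a quantum each even at absolute zero: the zero-point energy; its change on the way to the saddle point goes into the barrier. A correction of +0.9 kcal/mol leads from 3.0 kcal/mol in electronic energy to 3.9 kcal/mol with zero-point energy. In the 108 reactions counted for this class the median correction is +0.8 kcal/mol, four in five from +0.5 kcal/mol to +1.1 kcal/mol. A margin of 0.3 kcal/mol around the electronic barrier plus 0.8 kcal/mol took in at least four in five of these reactions: keep it for a further reaction. Here: 3.0 kcal/mol plus 0.8 kcal/mol makes 3.8 kcal/mol, against 3.9 kcal/mol computed: 0.1 kcal/mol apart, inside the margin.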